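Notes to self on the ammonia addition to the acyl diazene. Reading `[H]/[N:4]=[N:1]\C(=O)CN.[NH3:5]>>NCC(=O)[N:1]([NH2:4])[NH2:5]` as drawn: in `[H]/[N:4]=[N:1]\C(=O)CN` the atom N1 carries the carbonyl carbon, and behind that carbonyl sits a methylene group with a primary amino group on it. N1 is double-bonded to N4, and N4 carries only a hydrogen. The partner is ammonia, `[NH3:5]`, where N5 holds H5 and two further hydrogens that stay on it throughout.

What has to happen to reach `NCC(=O)[N:1]([NH2:4])[NH2:5]`? N1-N5 forms, so the ammonia nitrogen ends up on the acylated nitrogen. N5-H5 breaks and N4-H5 forms, so one hydrogen passes from ammonia to the terminal nitrogen. N1-N4 drops to a single bond. The product then has N1 bonded to three heavy atoms: the carbonyl carbon, N4 and N5, each nitrogen as an amino group. The glycyl side chain is the same on both sides of the arrow.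

At the saddle point the reacting atoms N1, N4, H5 and N5 form a ring of four atoms. All of this happens in the same step.

The saddle point and the minima on both sides were optimised at B3LYP-D3(BJ)/def2-SVP in the gas phase; the other levels are single points on those structures. Convention for everything below: energies are given in electronic energy at B3LYP-D3(BJ)/def2-SVP in the gas phase, unless something else is named, and a barrier is counted from the separated molecules.

Questions to keep open while reading on. How high is the barrier at the level of the geometries? What does leaving out the dispersion term do to it, with the basis set kept? What do the two levels with the triple-zeta basis set do to it?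

Shifts come next, one level after another. Set against B3LYP-D3(BJ)/def2-SVP, B3LYP/def2-SVP//B3LYP-D3(BJ)/def2-SVP raises the barrier, counted from the separated molecules, by 3.6 kcal/mol, both in electronic energy in the gas phase. Next, set against B3LYP-D3(BJ)/def2-SVP, M06-2X/def2-TZVP//B3LYP-D3(BJ)/def2-SVP raises the barrier, counted from the separated molecules, by 6.3 kcal/mol, both in electronic energy in the gas phase. Then the fourth level: set against B3LYP-D3(BJ)/def2-SVP, ωB97M-V/def2-TZVP//B3LYP-D3(BJ)/def2-SVP raises the barrier, counted from the separated molecules, by 6.9 kcal/mol, both in electronic energy in the gas phase.

Now the barriers themselves, in that order of levels: keeping the structures of the saddle point and of the minima on both sides as B3LYP-D3(BJ)/def2-SVP gave them, the barrier in electronic energy above the separated molecules in the gas phase is 53.9 kcal/mol at B3LYP-D3(BJ)/def2-SVP, 57.5 kcal/mol at B3LYP/def2-SVP, 60.2 kcal/mol at M06-2X/def2-TZVP and 60.8 kcal/mol at ωB97M-V/def2-TZVP.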